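The forecaster saw structures and no numbers: the two sides of the step, the bonds that change, the level and the medium, and nothing that the calculation had produced. The reaction as drawn is `CC(=O)[C:1](=[O:6])[C@@H:8](C)[Si:3](C)(C)C>>CC(=O)/[C:1]([O:6][Si:3](C)(C)C)=[CH:8]\C`. The step drawn here, read from left to right, is a 1,3-shift of a silyl group from carbon to oxygen.

On the left, Si3 carries three methyl groups and is bonded to C8, a carbon that also bears a methyl group and a hydrogen. C8 is joined to C1. C1 bears O6 as a carbonyl oxygen, and its third neighbour is an acetyl group. On the right, Si3 is bonded to O6, C1 and C8 are joined by a double bond, and the acetyl group stays on C1. Two drawn changes mark the step: the Si3-O6 bond forms and the Si3-C8 bond breaks. In the same step, C8-C1 rises to a double bond and C1-O6 drops to a single bond.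

The forecaster pictured silicon sliding from C8 to O6 in a single motion. It pictured silicon as roughly five-coordinate at the transition state. The departing carbon and the arriving oxygen would occupy apical-like positions, and the three methyl groups would spread into the equatorial plane. The forecaster reasoned that this arrangement would be a demanding one for silicon. It concluded that the barrier would owe its height to that demand. The forecaster argued that the acetyl group should help in two ways. It should make the move of the carbonyl carbon toward the enol geometry cheaper, and it should ease the loosening of the silicon-carbon bond. The forecaster judged that a silicon-oxygen bond would be worth far more than a silicon-carbon bond. Both changing bonds were expected to be stretched relative to their normal lengths at the transition state. The forecaster concluded that the transition state would lie near the middle of the path despite that driving force. It guessed a figure for the barrier and a length for each of the two bonds.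

The calculation locates a transition state with a single imaginary frequency of 388i cm-1, and the path has a single stage. Take the departing carbon, which stands at an Si3-C8 distance of 1.94 Å at the reactant end of the path. At the transition state the optimised structure has an Si3-C8 distance of 2.29 Å at the transition state. The forecast of 2.30 Å for Si3-C8 came out 0.01 Å too long, which counts as a hit. The arriving oxygen comes next, with an Si3-O6 distance of 2.03 Å. The forecast of 1.95 Å for Si3-O6 came out 0.08 Å too short, which counts as a hit. Along the remainder of the path the oxygen reaches an Si3-O6 distance of 1.70 Å at the product end of the path.

Charges and bond orders take the question from distances to electrons. The charges are IAO charges and the bond orders are of Wiberg's kind, in the IAO basis, at B3LYP-D3(BJ)/def2-SVP. Silicon carries 1.11 e on Si3 at the reactant end of the path and then 1.19 e on Si3 at the transition state. The carbon it departs from shows -0.40 e on C8 at the reactant end of the path and then -0.32 e on C8 at the transition state. The oxygen it arrives at shows -0.41 e on O6 at the reactant end of the path and then -0.52 e on O6 at the transition state.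

How far the bonds have come is a matter of their orders. The saddle point has a bond order of 0.37 for Si3-O6 and a bond order of 0.35 for Si3-C8. Beside them stand a bond order of 1.38 for C8-C1 and a bond order of 1.36 for C1-O6. Si3-O6 stands at 47% of its change in bond order, and Si3-C8 stands at 55% of its change in bond order. On average the two forming and breaking bonds stand at 51% of their change in bond order, with a synchronicity of 0.92 at the transition state. Si3-O6 makes up 46% of the stretching of the two forming and breaking bonds in the imaginary mode, and Si3-C8 makes up 54% of the stretching of the two forming and breaking bonds in the imaginary mode. The blind forecast that the transition state would be central holds: the transition state is central.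

The height of the climb remains. Unless something else is named, an energy here is a free energy (low modes after Grimme, 1 M) at ωB97X-D/def2-SVP on geometries from B3LYP-D3(BJ)/def2-SVP in the gas phase, and a barrier is counted from the reactant at its lowest located minimum. The surrounding medium is one thing to settle. Going from the gas phase to the SMD (solvation model based on density) continuum model of toluene at B3LYP-D3(BJ)/def2-SVP, in electronic energy, moves the barrier, counted from the reactant at its lowest located minimum, by 0.2 kcal/mol, which counts as about the same. Going from the gas phase to the SMD (solvation model based on density) continuum model of acetonitrile at B3LYP-D3(BJ)/def2-SVP, in electronic energy, moves the barrier, counted from the reactant at its lowest located minimum, by 0.4 kcal/mol, which counts as about the same. The choice of functional and basis set is the other. With the saddle point and the minima on both sides kept as optimised at B3LYP-D3(BJ)/def2-SVP, the barrier in free energy (low modes after Grimme, 1 M) above the reactant at its lowest located minimum in the gas phase comes to 33.8 kcal/mol at B3LYP-D3(BJ)/def2-SVP, 32.4 kcal/mol at B3LYP-D3(BJ)/def2-TZVP, 32.3 kcal/mol at M06-2X/def2-TZVP, 30.9 kcal/mol at PBE0-D3(BJ)/def2-TZVP and 35.6 kcal/mol at ωB97X-D/def2-SVP. The blind forecast of 25.0 kcal/mol for the barrier in free energy (low modes after Grimme, 1 M) above the reactant at its lowest located minimum at ωB97X-D/def2-SVP//B3LYP-D3(BJ)/def2-SVP in the gas phase came out 10.6 kcal/mol too low.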